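Student: How high is the barrier for this ring opening, and how does the number move when the level of theory is changed?

Start with the bonds. In `C[C:8]1([OH:4])CC[CH2:1][CH2:6]1` three bonds have to go: C1-H1 breaks, O4-H4 breaks, and the ring bond C8-C6 breaks. One new bond appears: H4-H1 forms, and that pair of hydrogens leaves as `[H][H]`. What remains is tidied up by two bonds already present. C1-C6 rises to a double bond, and C8-O4 rises to a double bond, which gives the open-chain product `C[C:8](CC[CH:1]=[CH2:6])=[O:4]`. Follow the reacting atoms round: C1, H1, H4, O4, C8, C6, and back to C1. At the saddle point these atoms form a ring of six.

Now the energy. A word on the convention comes ahead of any number: barriers are counted from the minimum at the reactant end of the path; unless something else is named they are given in electronic energy, in the gas phase, at B3LYP-D3(BJ)/def2-SVP. The saddle point and the minima on both sides were optimised at that level, and every other level is a single point on those same structures.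

How high is the climb at the geometry's own level? The calculation gives a barrier of 84.9 kcal/mol in electronic energy above the minimum at the reactant end of the path at B3LYP-D3(BJ)/def2-SVP in the gas phase. Where does the path end? For the step as a whole the calculation gives a 34.1 kcal/mol reaction energy in electronic energy between the minima at the two ends of the path at B3LYP-D3(BJ)/def2-SVP in the gas phase.

What happens with the same basis set and the neighbouring level? The calculation gives a barrier of 87.2 kcal/mol in electronic energy above the minimum at the reactant end of the path at B3LYP/def2-SVP//B3LYP-D3(BJ)/def2-SVP in the gas phase. As a shift, set against B3LYP-D3(BJ)/def2-SVP, B3LYP/def2-SVP//B3LYP-D3(BJ)/def2-SVP raises the barrier, counted from the minimum at the reactant end of the path, by 2.3 kcal/mol, both in electronic energy in the gas phase. The reaction energy there comes out as a 32.5 kcal/mol reaction energy in electronic energy between the minima at the two ends of the path at B3LYP/def2-SVP//B3LYP-D3(BJ)/def2-SVP in the gas phase.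

Next come the two levels with the other basis set. For one of them the calculation gives a barrier of 94.5 kcal/mol in electronic energy above the minimum at the reactant end of the path at M06-2X/def2-TZVP//B3LYP-D3(BJ)/def2-SVP in the gas phase. As a shift, set against B3LYP-D3(BJ)/def2-SVP, M06-2X/def2-TZVP//B3LYP-D3(BJ)/def2-SVP raises the barrier, counted from the minimum at the reactant end of the path, by 9.6 kcal/mol, both in electronic energy in the gas phase. Alongside it stands a 37.5 kcal/mol reaction energy in electronic energy between the minima at the two ends of the path at M06-2X/def2-TZVP//B3LYP-D3(BJ)/def2-SVP in the gas phase.

And the remaining level? Here the calculation gives a barrier of 94.7 kcal/mol in electronic energy above the minimum at the reactant end of the path at ωB97M-V/def2-TZVP//B3LYP-D3(BJ)/def2-SVP in the gas phase. For the step as a whole it gives a 38.3 kcal/mol reaction energy in electronic energy between the minima at the two ends of the path at ωB97M-V/def2-TZVP//B3LYP-D3(BJ)/def2-SVP in the gas phase. As for the shift, set against B3LYP-D3(BJ)/def2-SVP, ωB97M-V/def2-TZVP//B3LYP-D3(BJ)/def2-SVP raises the barrier, counted from the minimum at the reactant end of the path, by 9.8 kcal/mol, both in electronic energy in the gas phase.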